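`C[C:13]1=[CH:8][CH:6]=[C:7](C(F)(F)F)[CH2:9][CH2:12]1.N#C/[CH:11]=[CH:1]/C#N`

The bonds to be made are H9-C11 and H12-C1, and the bonds to be broken are H9-C9 and C12-H12, in this reaction as drawn: `C[C:13]1=[CH:8][CH:6]=[C:7](C(F)(F)F)[CH2:9][CH2:12]1.N#C/[CH:11]=[CH:1]/C#N>>C[c:13]1[cH:8][cH:6][c:7](C(F)(F)F)[cH:9][cH:12]1.N#C[CH2:11][CH2:1]C#N`. As drawn, from left to right, this step is a transfer of two hydrogens from a dihydroarene to an alkene, drawn as one step.

Which molecule gives up H9 and H12? It is the molecule on the left, a ring of six carbons with its double bonds at C13-C8 and C6-C7 and the single bond C8-C6 between them. A methyl group sits on C13 and a trifluoromethyl group on C7, while C8 and C6 each carry one hydrogen. The other two ring carbons, C9 and C12, are neighbouring methylene carbons: C9 is bonded to C7 and bears H9, and C12 is bonded to C13 and bears H12.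

Which atoms take up the two hydrogens? They are C11 and C1, the two carbons of the double bond in the second molecule. Each of them carries one hydrogen and one cyano group, and the two cyano groups stand trans across C11-C1 as drawn.

What is new in the ring? It has become a benzene ring, in which C13 and C7 stand opposite each other, and C9 and C12 now each bear one hydrogen.

What is new in the second molecule? C11-C1 drops to a single bond, and each of C11 and C1 now bears two hydrogens and its cyano group.

Counted from the separated molecules: electronic energies, gas phase, geometries from B3LYP-D3(BJ)/def2-SVP throughout. At B3LYP-D3(BJ)/def2-SVP this step's barrier is 19.4 kcal/mol, at B3LYP-D3(BJ)/def2-TZVP 23.7 kcal/mol: a move by +4.3 kcal/mol. In its class the 50 steps computed alike have a median move of +4.1 kcal/mol; eight of ten moves range from +3.5 kcal/mol to +4.9 kcal/mol: this step lies inside that span. On a next step computed alike the B3LYP-D3(BJ)/def2-SVP barrier and the class's median together estimate the barrier that B3LYP-D3(BJ)/def2-TZVP would give, allowance 0.8 kcal/mol: in eight of ten cases or more a counted step stayed within the allowance. With nothing added this step's barriers at B3LYP-D3(BJ)/def2-SVP and at B3LYP-D3(BJ)/def2-TZVP lie 4.3 kcal/mol apart; the sum comes to 23.5 kcal/mol with the median, 0.2 kcal/mol away: within the allowance. None of the 50 steps counted is this step.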